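Which bonds have to be made and which broken in `CO/[C:3]([CH:2]=[CH2:1])=[CH:8]/[C:9](C)=[C:5]=O>>CO[C:3]1=[CH:2][CH2:1][C:5](=O)[C:9](C)=[CH:8]1`? One bond forms: C5-C1, joining the ketene carbon to the methylene end of the vinyl group. The drawing shows no bond that breaks outright, yet the chain is rewritten around the new link. C5-C9 drops to a single bond. C8-C3 drops to a single bond, and C2-C1 drops to a single bond as well. C9-C8 rises to a double bond, and C3-C2 rises to a double bond. The atoms C1, C2, C3, C8, C9 and C5 end up in a six-membered ring, with the methoxy group on C3, the methyl group on C9 and the carbonyl oxygen on C5.

The step drawn here, read from left to right, is a six-electron ring closure of a dienylketene to a cyclohexa-2,4-dienone.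

A sceptic asks at once where the structures come from. The saddle point and the minima on both sides were optimised at B3LYP-D3(BJ)/def2-SVP, and each further level below is a single point on those geometries. Two questions stay open. How high is the barrier at each level? How far does the number differ from one level to the next?

Unless something else is named, barriers are counted from the reactant at its lowest located minimum and given in electronic energy, in the gas phase, at B3LYP-D3(BJ)/def2-SVP.

Begin with the level of the geometry itself. Here the step has a 12.3 kcal/mol barrier in electronic energy above the reactant at its lowest located minimum at B3LYP-D3(BJ)/def2-SVP in the gas phase. It comes with a reaction energy of -32.3 kcal/mol in electronic energy between the reactant and the product, each at its lowest located minimum at B3LYP-D3(BJ)/def2-SVP in the gas phase.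

What has to be known next is the effect of the basis set alone. What stands at B3LYP-D3(BJ)/def2-TZVP, where the basis set is the one thing that differs from the geometry's own level? The calculation gives a 13.5 kcal/mol barrier in electronic energy above the reactant at its lowest located minimum at B3LYP-D3(BJ)/def2-TZVP//B3LYP-D3(BJ)/def2-SVP in the gas phase. Put as a shift, going from B3LYP-D3(BJ)/def2-SVP to B3LYP-D3(BJ)/def2-TZVP//B3LYP-D3(BJ)/def2-SVP, in electronic energy in the gas phase, raises the barrier, counted from the reactant at its lowest located minimum, by 1.2 kcal/mol. Alongside it stands a reaction energy of -29.3 kcal/mol in electronic energy between the reactant and the product, each at its lowest located minimum at B3LYP-D3(BJ)/def2-TZVP//B3LYP-D3(BJ)/def2-SVP in the gas phase.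

Now return to the basis set of the geometry's own level and change the functional. What does PBE0-D3(BJ)/def2-SVP give? The step now shows an 11.6 kcal/mol barrier in electronic energy above the reactant at its lowest located minimum at PBE0-D3(BJ)/def2-SVP//B3LYP-D3(BJ)/def2-SVP in the gas phase. As a shift, going from B3LYP-D3(BJ)/def2-SVP to PBE0-D3(BJ)/def2-SVP//B3LYP-D3(BJ)/def2-SVP, in electronic energy in the gas phase, moves the barrier, counted from the reactant at its lowest located minimum, by 0.7 kcal/mol: the two values count as about the same. The energy of the whole step comes out as a reaction energy of -36.6 kcal/mol in electronic energy between the reactant and the product, each at its lowest located minimum at PBE0-D3(BJ)/def2-SVP//B3LYP-D3(BJ)/def2-SVP in the gas phase.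

One further functional shares that basis set, so the same question goes to ωB97X-D/def2-SVP. There the ring closure has a 15.1 kcal/mol barrier in electronic energy above the reactant at its lowest located minimum at ωB97X-D/def2-SVP//B3LYP-D3(BJ)/def2-SVP in the gas phase. Against the geometry's own level, going from B3LYP-D3(BJ)/def2-SVP to ωB97X-D/def2-SVP//B3LYP-D3(BJ)/def2-SVP, in electronic energy in the gas phase, raises the barrier, counted from the reactant at its lowest located minimum, by 2.8 kcal/mol. The product lies at a reaction energy of -35.6 kcal/mol in electronic energy between the reactant and the product, each at its lowest located minimum at ωB97X-D/def2-SVP//B3LYP-D3(BJ)/def2-SVP in the gas phase.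

Two levels remain, and each differs from the geometry's own in both functional and basis set. What is the barrier at M06-2X/6-311+G(d,p)? The answer is a 16.1 kcal/mol barrier in electronic energy above the reactant at its lowest located minimum at M06-2X/6-311+G(d,p)//B3LYP-D3(BJ)/def2-SVP in the gas phase. In terms of the shift, going from B3LYP-D3(BJ)/def2-SVP to M06-2X/6-311+G(d,p)//B3LYP-D3(BJ)/def2-SVP, in electronic energy in the gas phase, raises the barrier, counted from the reactant at its lowest located minimum, by 3.8 kcal/mol. With it comes a reaction energy of -31.5 kcal/mol in electronic energy between the reactant and the product, each at its lowest located minimum at M06-2X/6-311+G(d,p)//B3LYP-D3(BJ)/def2-SVP in the gas phase.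

And the last one, ωB97M-V/def2-TZVP? The ring closure has a 16.1 kcal/mol barrier in electronic energy above the reactant at its lowest located minimum at ωB97M-V/def2-TZVP//B3LYP-D3(BJ)/def2-SVP in the gas phase, and the step as a whole has a reaction energy of -32.6 kcal/mol in electronic energy between the reactant and the product, each at its lowest located minimum at ωB97M-V/def2-TZVP//B3LYP-D3(BJ)/def2-SVP in the gas phase. Measured from the starting level, going from B3LYP-D3(BJ)/def2-SVP to ωB97M-V/def2-TZVP//B3LYP-D3(BJ)/def2-SVP, in electronic energy in the gas phase, raises the barrier, counted from the reactant at its lowest located minimum, by 3.8 kcal/mol.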